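At the reactant end of the path nothing has started to change, and the molecule lying there is `CSC(=S)OCCCCl`. With labels on the atoms that take part, it reads `CS[C:3](=[S:6])[O:4][CH2:5][CH2:8]CCl`. Going through it from the left, a methyl group sits on a sulfur, and that sulfur sits on C3. C3 also has a double bond to S6 and a single bond to O4. This is a xanthate ester. From O4 the chain runs to C5, a methylene carbon, then to C8, a second methylene carbon, and ends in a carbon that bears the chlorine. H8 is one of the two hydrogens on C8.

The step as drawn is `CS[C:3](=[S:6])[O:4][CH2:5][CH2:8]CCl>>CS[C:3]([SH:6])=[O:4].ClC[CH:8]=[CH2:5]`. As drawn, from left to right, this step is a Chugaev elimination.

Now the atoms, one at a time. H8 leaves C8 and ends up on S6: the H8-S6 bond forms and the H8-C8 bond breaks. The C5-O4 bond breaks as well, and that cuts the carbon chain away from its oxygen. This makes one bond formed and two broken. Three further bonds change order. C8-C5 rises to a double bond, and this is the alkene of the product. O4-C3 rises to a double bond. C3-S6 drops to a single bond.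

Two molecules come out of the one. The piece holding C3 is `CS[C:3](=[O:4])[SH:6]`, a carbonyl compound with O4 as its carbonyl oxygen and the former H8 on S6. The carbon chain leaves as `[CH2:5]=[CH:8]CCl`, allyl chloride, with C5 as its terminal methylene carbon.

Now for what the reacting atoms carry as drawn. C3 bears the methylthio group. C8 bears the chloromethyl group, and the chlorine stands on the carbon next to C8. C5 carries two hydrogens besides its bonds to O4 and C8. S6 is bonded to C3 alone in the reactant. Neither the methylthio group nor the chloromethyl group has a bond of its own that changes in this step. At the saddle point the reacting atoms S6, C3, O4, C5, C8 and H8 form a ring of six atoms.

At B3LYP-D3(BJ)/def2-SVP in the gas phase: electronic energies, counted from the minimum at the reactant end of the path; a bond's progress is the share made of its change in Wiberg bond order between the path's two ends. 40.8 kcal/mol up to the saddle point, +10.5 kcal/mol from end to end of the path. The saddle point in numbers: H8-S6 1.76 Å (bond order 0.36), H8-C8 1.27 Å (bond order 0.53) and C5-O4 2.05 Å (bond order 0.33). There the three forming and breaking bonds have come 48% of their way on the mean; in its class, 42 steps computed alike, the median is 45% and eight of ten lie between 40% and 50%: this step lies inside that span. Cut in two at their median reaction energy, +2.6 kcal/mol, these steps part so: the half with the lower reaction energies has its saddle points at a median of 41%, the other half at 48%: in this class the bonds have come less far at the saddle points of the steps with the lower reaction energies; this step is of the half with the higher reaction energies. Over 87 classes computed alike the classes' saddle points lie at a median of 27% in the most downhill third of the classes, by their median reaction energies (-107.9 kcal/mol to -31.5 kcal/mol), of 39% in the middle third and of 51% in the third at the uphill end (-9.5 kcal/mol to +39.7 kcal/mol); this step's class, at +2.6 kcal/mol, stands in the last third; for related steps textbooks know this direction, the more downhill the earlier the saddle point, as the Hammond postulate.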